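Look at the two reactants with me, `C/[CH:2]=[C:6](\C)N` and `C[CH2:1][O:9]N`, and at the single product, `C[CH:2]([C:6](C)(N)[O:9]N)[CH2:1]C`. The forecaster thought at once of a four-centre exchange, in which the carbon-oxygen bond of the second reactant would add across the carbon-carbon double bond of the first.

What can you read off the drawings yourself? C1-C2 forms, O9-C6 forms, C1-O9 breaks, and C6-C2 drops to a single bond. The reacting atoms C1, C2, C6 and O9 form a ring of four atoms at the transition state. C6 carries an amino group and a methyl group. C2 carries a methyl group. O9 carries an amino group of its own, and C1 is a methylene carbon with a methyl group next to it.

How did the forecast go on from there? The forecaster reasoned that the amino group on C6 would push electron density toward C2 and would steady a shortage of electrons at C6. It reasoned that C2 would attack C1 much as in a substitution, and that O9 would leave C1 for C6. The forecaster thought the nitrogen on O9 would make that oxygen a tolerable leaving group. The forecaster judged a primary alkyl carbon a poor electrophile for an attack with no catalyst. It reasoned also that the small ring would force awkward angles on a backside displacement at C1. The barrier was therefore expected to lie above those of ordinary polar additions.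

And the geometry? The forecaster expected the new carbon-carbon bond to be long at the transition state, since it thought that bond making at a saturated carbon would be slow to develop. The carbon-oxygen bond that has to go was expected to be stretched, cleaved in part and not in whole. With making and breaking both thought to be about equally advanced, the forecaster concluded that the transition state would be central.

Bond orders (Wiberg, IAO basis) and IAO charges are ours, at B3LYP-D3(BJ)/def2-SVP on the geometries of the RGD1 data set. The saddle point and the energies are that set's own: electronic energies at B3LYP-D3/TZVP in the gas phase, each side as the set optimised it, each molecule on its own. The set assigned the saddle point to this reaction with a trained classifier, and it reports no path followed from it at a DFT level.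

Take the new carbon-carbon bond. The optimised saddle point has a C1-C2 distance of 2.43 Å at the transition state. The forecast of 2.15 Å for C1-C2 was 0.28 Å too short.

Next, the bond that breaks. In the same structure you find a C1-O9 distance of 2.18 Å. On this length, the forecast of 1.95 Å for C1-O9 was 0.23 Å too short.

What about the other new bond, the one from oxygen to C6? Here a comparison helps you place it: O9-C6 at the transition state, 2.06 Å, is shorter than C1-O9, 2.18 Å.

How far has each bond come in terms of bond order? For the two new bonds: C1-C2 has made 41% of its change in bond order at the transition state, and O9-C6 has made 30% of its change in bond order. For the one that goes, C1-O9 has made 60% of its change in bond order. By this measure breaking is ahead of making, whereas the forecaster had thought the two about equally advanced. The two bonds at oxygen can be set side by side: at the transition state, C1-O9 is further along than O9-C6. The fourth bond of the ring shows up as C6-C2 with a bond order of 1.36 at the transition state. Over the whole ring, the three forming and breaking bonds have made 44% of their change in bond order on average. Where does that put the saddle point? The blind forecast that the transition state would be central holds: the saddle point is central.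

Now the energies, and begin with the two sides. The calculation gives a reaction energy that comes to -22.1 kcal/mol. For the way back you have a reverse barrier above the product that comes to 87.2 kcal/mol. How high is the climb in the forward direction? The computed answer is a barrier of 65.1 kcal/mol above the separate reactants. As for the height: the blind forecast of 45.0 kcal/mol for the barrier was 20.1 kcal/mol too low. A second calculation, at the more reliable ωB97M-V/def2-TZVP//B3LYP-D3(BJ)/def2-SVP and with each molecule at its lowest located minimum, gives this step a forward barrier of 77.4 kcal/mol.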